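Read the alkene `C/[CH:3]=[CH:1]/CC#N` from end to end: C1 and C3 share the double bond, C1 carries the cyanomethyl group and C3 carries a methyl group. In `C/[CH:3]=[CH:1]/C` C1 carries a methyl group in its place. Both alkenes meet the same peracid, `N#Cc1ccc([C:7](=[O:9])[O:2][OH:8])cc1`.

Which bonds change? The reaction as drawn is `C/[CH:3]=[CH:1]/CC#N.N#Cc1ccc([C:7](=[O:9])[O:2][OH:8])cc1>>C[C@H:3]1[C@H:1](CC#N)[O:8]1.N#Cc1ccc([C:7]([OH:9])=[O:2])cc1`. O8 forms bonds to C3 and C1, O8-H8 breaks, H8-O9 forms and O8-O2 breaks. The group that varies stands directly on C1, an atom that gains a bond, with one methylene between C1 and the cyano group.

What should that group do? The forecaster reasoned that the double bond would act as the nucleophile toward the weak oxygen-oxygen bond. It reasoned that the cyano group would pull electron density from C1 and C3 through the methylene. That pull should make the double bond a poorer nucleophile and should raise the barrier. The forecaster expected the methyl member to have the lower barrier and guessed a size for the gap.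

Unless the sentence names something else, read every energy as electronic energy at ωB97M-V/def2-TZVP on geometries from B3LYP-D3(BJ)/def2-SVP in the gas phase and every barrier as measured from the separated molecules. Between the two members, the blind forecast that the methyl member would have the lower barrier holds: the barrier in electronic energy above the separated molecules at ωB97M-V/def2-TZVP//B3LYP-D3(BJ)/def2-SVP in the gas phase for the methyl member, 18.2 kcal/mol, is lower than that for the cyanomethyl member, 21.6 kcal/mol. The blind forecast of 2.0 kcal/mol for the gap by which the methyl member would lie below the other, both barriers taken in electronic energy above the separated molecules at ωB97M-V/def2-TZVP//B3LYP-D3(BJ)/def2-SVP in the gas phase, came out 1.4 kcal/mol too small, which counts as a hit. In the calculation, the barrier in electronic energy above the separated molecules at ωB97M-V/def2-TZVP//B3LYP-D3(BJ)/def2-SVP in the gas phase of the cyanomethyl member lies 3.4 kcal/mol above that of the methyl member.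

What do the two transition states look like? Bond orders are Wiberg bond orders in the IAO basis and charges are IAO charges, at B3LYP-D3(BJ)/def2-SVP. The transition state is early in both members.

The group was changed on C1, and the bond to ask about next is C1-O8. C1-O8 and C3-O8 are about equally far along at the transition state of the methyl member, and C1-O8 is further along than O8-H8 at the transition state of the methyl member. C1-O8 is further along than O8-H8 at the transition state of the cyanomethyl member, and C3-O8 is further along than O8-H8 at the transition state of the cyanomethyl member.

The bond O8-O2 comes next. At the transition state of the methyl member, O8-H8 is less advanced than O8-O2, and at the transition state of the cyanomethyl member, O8-H8 is less advanced than O8-O2.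

What else do the members share, and where do they part? Set side by side, the two members are about the same in the share of its change in bond order that C3-O8 has made, the share of its change in bond order that C1-O8 has made, the share of its change in bond order that H8-O9 has made, the share of its change in bond order that O8-H8 has made, the share of its change in bond order that O8-O2 has made, the charge on C1, the charge on O8, the charge on H8, the charge on O2 and the charge on O9, all at the transition state. C3 stands outside that list, and the charge on C3 at the transition state of the methyl member, -0.04 e, is more negative than that at the transition state of the cyanomethyl member, -0.01 e.

Where does the step end? The cyanomethyl member ends in the epoxide `C[C@@H]1O[C@H]1CC#N` and the acid `N#Cc1ccc(C(=O)O)cc1`, and the methyl member ends in the epoxide `C[C@H]1O[C@@H]1C` and the same acid. The reaction energy in electronic energy between the separate, relaxed molecules of the two sides at ωB97M-V/def2-TZVP//B3LYP-D3(BJ)/def2-SVP in the gas phase for the methyl member, -53.6 kcal/mol, and that for the cyanomethyl member, -52.6 kcal/mol, are about the same.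

A second pair of barriers remains: the barrier in electronic energy above the separated molecules at B3LYP-D3(BJ)/def2-SVP in the gas phase for the methyl member, 7.8 kcal/mol, is lower than that for the cyanomethyl member, 10.6 kcal/mol.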